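Which groups sit on the reacting atoms? The reaction as drawn is `C[Si](C)(C)C[C@@H:7]1[CH2:6][C:1](=O)[CH2:4]1>>C[Si](C)(C)C[CH:7]=[CH2:4].O=[C:1]=[CH2:6]`. C1 carries the ketone oxygen. C7 carries one hydrogen and a methylene group that leads on to silicon, which holds three methyl groups. C4 and C6 are plain methylene carbons with two hydrogens each, and each of them is bonded to both C1 and C7.

What holds these atoms in one molecule? The reactant has one four-membered ring, made of carbon alone. Going round it, the atoms run C1, C6, C7, C4 and back to C1. C1 and C7 share no bond, and the silicon stands outside the ring, one methylene away from C7.

Which bonds must change to reach the two products? Two bonds break: C6-C7 and C4-C1. They are opposite edges of the ring and share no atom. C6-C1 rises to a double bond, and C7-C4 rises to a double bond. No bond forms between atoms that were apart in the reactant: every connection in the products is already drawn there.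

Where does each group end up? C7 and C4 become the two ends of the alkene `[CH2:4]=[CH:7]C[Si](C)(C)C`, with the silicon-bearing methylene still on C7 and with C4 as the terminal methylene. C1 and C6 become the ketene `[CH2:6]=[C:1]=O`, in which C1 holds double bonds to both the oxygen and C6. The oxygen stays on C1 throughout, and the silicon group stays on C7. Neither product has a ring, and one molecule has become two.

How high is the saddle point that separates the cyclobutanone from its two fragments?

Each number in a solvent rests on single points at the gas-phase geometries, in electronic energy at B3LYP-D3(BJ)/def2-SVP, and is set against the gas phase; the barrier is counted from the minimum at the reactant end of the path; up to 0.5 kcal/mol counts as about the same. The calculation finds a barrier of 41.0 kcal/mol in the gas phase for this step. Acetonitrile lowers the barrier by 2.8 kcal/mol in the conductor-like model and lowers it by 1.8 kcal/mol in SMD. Toluene lowers the barrier by 1.3 kcal/mol in the conductor-like model and raises it by 0.1 kcal/mol in SMD: the second counts as about the same as in the gas phase. Acetonitrile leaves the barrier 1.5 kcal/mol below where toluene leaves it, both in the conductor-like model.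

The charges are IAO charges. The labelled atoms are C1, C4, C6 and C7 as drawn, that is the ketone carbon, its two methylene neighbours and the ring carbon that bears the silicon-linked methylene; C6-C7 and C4-C1 break, and C6-C1 and C7-C4 each rise to a double bond. Signs aside, the labelled atoms bear about as much charge at the transition state as at the reactant end of the path. In every 100 steps computed alike whose labelled atoms bear about as much charge, signs aside, at the transition state, acetonitrile in the conductor-like model lowers the barrier in 54, raises it in 13 and leaves it about the same in 33: this step belongs to the 54 with the lower barrier; in SMD acetonitrile lowers this step's barrier.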